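Let us put the step on the board and read it slowly: `c1ccc([C:3]#[N+:7][S-:4])cc1.CC(=O)OCC[C:8]#[CH:6]>>CC(=O)OCC[c:8]1[s:4][n:7][c:3](-c2ccccc2)[cH:6]1`. On the left partner a phenyl ring stands on C3, C3 is joined to N7, and N7 carries S4, with the formal positive charge drawn on N7 and the formal negative charge on S4. On the right partner C6 is the terminal carbon of the alkyne and carries one hydrogen, while C8 carries a two-carbon chain that ends in the ester group. As drawn, from left to right, this step is a 1,3-dipolar cycloaddition of a nitrile sulfide to an alkyne. Two bonds form, C3-C6 and S4-C8, so the phenyl ring and the chain both end up on the new ring, and C6 keeps its hydrogen. The product holds a five-membered ring.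

Now our questions. How high is the saddle point between these two molecules? And when we change the kind of energy we quote, how many different numbers does that one saddle point carry?

We need a convention to start from: here the level is ωB97M-V/def2-TZVP//B3LYP-D3(BJ)/def2-SVP in the gas phase, energies are told in electronic energy and a barrier is measured from the separated molecules, save where something else is named. On that footing the step has an 11.2 kcal/mol barrier above the separated molecules, in electronic energy at ωB97M-V/def2-TZVP//B3LYP-D3(BJ)/def2-SVP in the gas phase.

Let us walk along the kinds of energy. Zero-point energy comes next, and with it we write an 11.8 kcal/mol barrier above the separated molecules, in electronic energy with zero-point energy at ωB97M-V/def2-TZVP//B3LYP-D3(BJ)/def2-SVP in the gas phase. Enthalpy brings us to an 11.4 kcal/mol barrier above the separated molecules, in enthalpy at ωB97M-V/def2-TZVP//B3LYP-D3(BJ)/def2-SVP in the gas phase. Free energy is the next stop on the board, and the calculation arrives at a 24.9 kcal/mol barrier above the separated molecules, in free energy (harmonic, 1 atm) at ωB97M-V/def2-TZVP//B3LYP-D3(BJ)/def2-SVP in the gas phase. Written as a shift, the barrier, counted from the separated molecules, rises by 13.7 kcal/mol when free energy (harmonic, 1 atm) takes the place of electronic energy at B3LYP-D3(BJ)/def2-SVP in the gas phase.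

Then there is the handling of soft vibrations. The treatment of low modes after Grimme gives each vibration an entropy between that of a harmonic oscillator and that of a free rotor, the softer the vibration the closer to the rotor, while zero-point energy and enthalpy stay harmonic. That treatment leaves us with a 25.7 kcal/mol barrier above the separated molecules, in free energy (low modes after Grimme, 1 atm) at ωB97M-V/def2-TZVP//B3LYP-D3(BJ)/def2-SVP in the gas phase.

One choice remains on our list, the standard state. The harmonic treatment now gives a 23.0 kcal/mol barrier above the separated molecules, in free energy (harmonic, 1 M) at ωB97M-V/def2-TZVP//B3LYP-D3(BJ)/def2-SVP in the gas phase. The Grimme treatment gives a 23.8 kcal/mol barrier above the separated molecules, in free energy (low modes after Grimme, 1 M) at ωB97M-V/def2-TZVP//B3LYP-D3(BJ)/def2-SVP in the gas phase.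

Where does the step lead?

The step has a -70.1 kcal/mol reaction energy between the minima at the two ends of the path, in electronic energy at B3LYP-D3(BJ)/def2-SVP in the gas phase.

The path has a -78.9 kcal/mol reaction energy between the minima at the two ends of the path, in electronic energy at ωB97M-V/def2-TZVP//B3LYP-D3(BJ)/def2-SVP in the gas phase.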